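The 2-furyl member is drawn as `C[C:6](C)=[CH:4][CH2:2][O:9][S@:8](=O)c1ccco1>>C[C:6](C)([CH:4]=[CH2:2])[S@@:8](=O)(c1ccco1)=[O:9]`, and the cyclopropyl member as `C[C:6](C)=[CH:4][CH2:2][O:9][S@:8](=O)C1CC1>>C[C:6](C)([CH:4]=[CH2:2])[S@@:8](=O)(C1CC1)=[O:9]`. Read from left to right, both reactions drawn here are of one class: each is a [2,3] rearrangement of an allyl sulfinate to an allyl sulfone.

The single change between the two structures is the group on S8: a 2-furyl ring in the 2-furyl member, a cyclopropyl ring in the cyclopropyl member. The rest of the two reactants is drawn alike. S8 carries an oxo oxygen and is linked through O9 to the methylene carbon C2 of an allyl chain. C2 is joined to C4, C4 is double-bonded to C6, and C6 bears two methyl groups. In both reactions the C6-S8 bond forms and the C2-O9 bond breaks. The C4-C2 bond rises to a double bond, the C6-C4 bond drops to a single bond, and the O9-S8 bond rises to a double bond. At the transition state the reacting atoms C6, C4, C2, O9 and S8 form a ring of five atoms. The varied group stands directly on S8, an atom that gains a bond. The 2-furyl ring is attached through a carbon next to its ring oxygen, the cyclopropyl ring through one of its three carbons. Each product is a sulfone: S8 holds two oxo oxygens, O9 among them, the varied group and C6, which now bears two methyl groups and a vinyl group made of C4 and C2.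

One set of geometries, from B3LYP-D3(BJ)/def2-SVP, serves both kinds of energy, and the harmonic frequencies come from there too; for either member a barrier is the height above the reactant at its lowest located minimum; which barrier is the lower is said only for gaps over 1.0 kcal/mol; all barriers here come from one level, B3LYP-D3(BJ)/def2-SVP, in the gas phase; a free energy here means 298.15 K and an ideal gas at 1 atm for every molecule. In electronic energy one finds a barrier of 35.4 kcal/mol for the 2-furyl member and of 32.1 kcal/mol for the cyclopropyl member; between the two lies a gap of 3.3 kcal/mol, the cyclopropyl member being the lower. In free energy, the 2-furyl member has a barrier of 33.3 kcal/mol and the cyclopropyl member one of 32.7 kcal/mol; the gap, 0.6 kcal/mol, is too close to call. The 2-furyl member's barrier moves by -2.1 kcal/mol from electronic energy to free energy, the cyclopropyl member's by +0.6 kcal/mol; taken as the cyclopropyl member's barrier less the 2-furyl member's, the gap is -3.3 kcal/mol in electronic energy and -0.6 kcal/mol in free energy, a move of 2.7 kcal/mol. Among 97 counted pairs that 65 reactions of the class form, a barrier's move has a median size of 0.5 kcal/mol, a gap's move one of 0.7 kcal/mol, and eight of ten gaps move by no more than 1.4 kcal/mol; of the 66 pairs whose gap is called in electronic energy, the order is kept in free energy by 44, turned round by none and too close to call for 22; the count holds this pair too. As for a further pair of this class, the estimate of the gap in free energy is the gap in electronic energy, to within 1.4 kcal/mol in eight cases of ten; the barriers themselves move no further in this class: 0.5 kcal/mol in the median against 0.7 kcal/mol; none of these numbers says how accurate the harmonic treatment is. Worked on this pair: a move of 2.7 kcal/mol, beyond the 1.4 kcal/mol that eight of ten keep; the pair's order, called in electronic energy, comes too close to call in free energy.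

How often such an estimate holds was counted on some computed cases of the class; for further cases it may hold less often.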